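The bonds that have to be made and broken are read off the labelled reaction `[CH2:1]=[S+:6][O-:4].O=C(C1CC1)[CH:8]=[CH2:2]>>O=C(C1CC1)[C@H:8]1[CH2:1][S:6][O:4][CH2:2]1`. As drawn, from left to right, this step is a 1,3-dipolar cycloaddition of a sulfine (a thiocarbonyl oxide) to an alkene. Two bonds form, C1-C8 and O4-C2, and each joins an atom of the sulfine to an atom of the alkene. C1-S6 drops to a single bond, and C8-C2 drops to a single bond. S6-O4 is drawn as a single bond on both sides of the arrow. The sulfine `[CH2:1]=[S+:6][O-:4]` is a chain of three heavy atoms: C1, a methylene end with two hydrogens and no other substituent, is double-bonded to S6, and S6 is joined to O4. The drawing puts a formal positive charge on S6 and a formal negative charge on O4. The alkene `[CH2:2]=[CH:8]C(=O)C1CC1` is a vinyl ketone. Its C2 is a methylene end with two hydrogens. C8 bears one hydrogen and the carbonyl carbon, and that carbonyl carbon carries a cyclopropyl ring. The carbonyl group and the cyclopropyl ring stand outside the list of bonds that change. The drawing pairs the carbon end of the sulfine with the alkene carbon that bears the carbonyl group, and the oxygen end with the methylene end of the alkene. The transition state is endo, with the ketone's carbonyl group s-cis to the reacting C8-C2 double bond, and at this saddle point the reacting atoms form a ring of five atoms. The product `O=C(C1CC1)[C@@H:8]1[CH2:2][O:4][S:6][CH2:1]1` has a new five-membered ring with sulfur and oxygen as neighbours in it, and it carries no formal charge. C1 and C2 are now ring methylene carbons, C1 bound to S6 and C2 bound to O4, and C8 is a stereocentre bearing one hydrogen and the cyclopropyl carbonyl group. Gas phase, electronic energies, barriers from the separated molecules; the geometries come from B3LYP-D3(BJ)/def2-SVP. From M06-2X/def2-TZVP to ωB97M-V/def2-TZVP this step's barrier goes from 14.6 kcal/mol to 15.5 kcal/mol: by +0.9 kcal/mol. That move has a median of +0.3 kcal/mol in its class (423 steps computed alike) and runs from -0.3 kcal/mol to +0.8 kcal/mol in eight of ten: this step lies over the upper end of that span. Between M06-2X/def2-TZVP and ωB97M-V/def2-TZVP the class's median move is small, +0.3 kcal/mol: on a next step of this class computed alike it is the allowance that counts: 0.6 kcal/mol around the barrier at M06-2X/def2-TZVP with the median added, as in eight of ten or more of these steps. For this step the sum is 14.9 kcal/mol and the barrier at ωB97M-V/def2-TZVP 15.5 kcal/mol: 0.6 kcal/mol apart, within the allowance.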